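How high is the barrier for `Clc1cccc([C@H:5]2[CH:3]=[CH:4][CH2:2][N:8]=[N:7]2)c1` to lose dinitrogen, and how much does that number depend on the level of theory?

Start with the bonds. Two bonds have to break: C5-N7 and C2-N8. In the drawn ring, C5 carries the chlorophenyl group and is bonded to N7, while C2 is the methylene carbon bonded to N8. Read around the ring and you count six atoms: C5, C3, C4, C2, N8 and N7. N8-N7 rises to a triple bond and leaves as dinitrogen. In the carbon part, C5-C3 rises to a double bond, C4-C2 rises to a double bond, and C3-C4 drops to a single bond. The four carbons remain as an open chain, with the chlorophenyl group on C5 and a methylene end at C2.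

The step drawn here, read from left to right, is a retro-Diels-Alder loss of dinitrogen from a 3,6-dihydropyridazine to a diene.

Now for the energy. The saddle point and the minima on both sides were optimised at B3LYP-D3(BJ)/def2-SVP. The other two levels, B3LYP-D3(BJ)/6-31G(d) and M06-2X/6-31G(d), are single points on those geometries. Two questions are open. What does a change of level do to the barrier of this step? And how high is the barrier at each level?

For all that comes now, energies are given in electronic energy at B3LYP-D3(BJ)/def2-SVP in the gas phase, unless something else is named, and a barrier is counted from the reactant at its lowest located minimum.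

Begin with the level that shares its functional with the geometry's own level. Set against B3LYP-D3(BJ)/def2-SVP, B3LYP-D3(BJ)/6-31G(d)//B3LYP-D3(BJ)/def2-SVP moves the barrier, counted from the reactant at its lowest located minimum, by 0.6 kcal/mol, which counts as about the same, both in electronic energy in the gas phase. Next, change the functional as well and keep that second basis set. Set against B3LYP-D3(BJ)/def2-SVP, M06-2X/6-31G(d)//B3LYP-D3(BJ)/def2-SVP raises the barrier, counted from the reactant at its lowest located minimum, by 3.0 kcal/mol, both in electronic energy in the gas phase.

Now the heights themselves, starting from the geometry's own level. Keeping the structures of the saddle point and of the minima on both sides as B3LYP-D3(BJ)/def2-SVP gave them, the barrier in electronic energy above the reactant at its lowest located minimum in the gas phase is 6.2 kcal/mol at B3LYP-D3(BJ)/def2-SVP, 5.6 kcal/mol at B3LYP-D3(BJ)/6-31G(d) and 9.2 kcal/mol at M06-2X/6-31G(d).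

That leaves the two ends of the step: the ring `Clc1cccc([C@H]2C=CCN=N2)c1` on one side, the diene `C=C/C=C/c1cccc(Cl)c1` and dinitrogen `N#N` on the other. For these two sides the calculation arrives at a reaction energy of -37.7 kcal/mol in electronic energy between the separate, relaxed molecules of the two sides at B3LYP-D3(BJ)/def2-SVP in the gas phase. The next single point shows a reaction energy of -36.1 kcal/mol in electronic energy between the separate, relaxed molecules of the two sides at B3LYP-D3(BJ)/6-31G(d)//B3LYP-D3(BJ)/def2-SVP in the gas phase. The remaining single point shows a reaction energy of -36.2 kcal/mol in electronic energy between the separate, relaxed molecules of the two sides at M06-2X/6-31G(d)//B3LYP-D3(BJ)/def2-SVP in the gas phase.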